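`c1ccc(C[C@@H:9]([O:3][CH:6]=[CH2:2])[CH:4]=[CH2:8])cc1>>c1ccc(C/[CH:9]=[CH:4]\[CH2:8][CH2:2][CH:6]=[O:3])cc1`

`c1cc([C@@H:9]([O:3][CH:6]=[CH2:2])[CH:4]=[CH2:8])ccn1>>c1cc(/[CH:9]=[CH:4]\[CH2:8][CH2:2][CH:6]=[O:3])ccn1`

The two reactions drawn here belong to one class: read from left to right, each is a Claisen-type [3,3]-sigmatropic rearrangement of an allyl vinyl or allyl aryl ether, sulfide or amine.

The benzyl member and the 4-pyridyl member share one reacting chain of six atoms, a vinyl ether joined to an allyl unit. C2 is double-bonded to C6, C6 is bonded to O3, O3 to C9, C9 to C4, and C4 is double-bonded to C8. In both reactions, a new carbon-carbon bond C2-C8 forms between the two ends of this chain, and O3-C9 breaks. C6-O3 rises to a double bond, as does C9-C4, while C2-C6 and C4-C8 each drop to a single bond. The one group that is changed sits on C9, a reacting atom at one end of the breaking bond. In the benzyl member, C9 bears a methylene group carrying a phenyl ring. In the 4-pyridyl member, C9 bears a pyridine ring directly, joined through the ring carbon opposite the nitrogen. Both products are open-chain unsaturated aldehydes, with O3 on the aldehyde carbon C6. C6 is bonded to C2, C2 to C8 and C8 to C4, and the double bond C9-C4, drawn cis, ends at C9, which still bears its benzyl or 4-pyridyl group.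

The energies at both levels rest on the geometries optimised at B3LYP-D3(BJ)/def2-SVP; either member's barrier starts from the reactant at its lowest located minimum; the barriers are told in electronic energy, in the gas phase; gaps of 1.0 kcal/mol or less are left uncalled.

At M06-2X/def2-TZVP the barrier is 34.0 kcal/mol for the benzyl member and 32.8 kcal/mol for the 4-pyridyl member; the 4-pyridyl member's is the lower by 1.2 kcal/mol.

The barriers at ωB97M-V/def2-TZVP are 33.3 kcal/mol for the benzyl member and 32.1 kcal/mol for the 4-pyridyl member; the 4-pyridyl member's is the lower by 1.2 kcal/mol.

With the change of level the benzyl member's barrier moves by -0.7 kcal/mol and the 4-pyridyl member's by -0.7 kcal/mol: taken as the 4-pyridyl member's barrier less the benzyl member's, the gap is -1.2 kcal/mol before the change and after, no move to the tenth.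

For the 1,459 pairs counted in this class, which 1,490 reactions make up, barriers move by 1.2 kcal/mol in the median, gaps by 0.2 kcal/mol, each taken without its sign; in eight of ten pairs the gap moves by 0.4 kcal/mol at most; where the gap is called at M06-2X/def2-TZVP, in 820 pairs, the order holds at ωB97M-V/def2-TZVP in 753, turns in none and is too close to call in 67; the count holds this pair too.

As for a further pair of this class, the gap at ωB97M-V/def2-TZVP is estimated as the gap at M06-2X/def2-TZVP, plus or minus 0.4 kcal/mol in eight cases of ten; against a gap's 0.2 kcal/mol, a barrier's own median move is 1.2 kcal/mol: twice as much or more; the 0.4 kcal/mol comes from the spread of the gaps' moves and holds nothing of the error of either level.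

Worked on this pair: a move of 0.0 kcal/mol, within the 0.4 kcal/mol that eight of ten keep; the pair's order holds: the 4-pyridyl member has the lower barrier at M06-2X/def2-TZVP and at ωB97M-V/def2-TZVP.

How often such an estimate holds was counted on some computed cases of the class; for further cases it may hold less often.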